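Two bonds have to be made in `CC(C)/[CH:9]=[S+:5]/[O-:2].CN(C)C(=O)[CH:3]=[CH2:6]>>CC(C)[C@H:9]1[S:5][O:2][C@H:3](C(=O)N(C)C)[CH2:6]1`: C9-C6 and O2-C3. Neither exists on the left of the arrow, and both stand in the ring on the right. Nothing has to be broken outright: C9-S5 is drawn double on the left and drops to a single bond on the right, and C6-C3 drops to a single bond as well. S5-O2 is drawn single on both sides.

As drawn, from left to right, this step is a 1,3-dipolar cycloaddition of a sulfine (a thiocarbonyl oxide) to an alkene.

Take nothing on trust and read the drawing atom by atom. C9 carries an isopropyl group and one hydrogen. S5 bears the formal plus charge, and O2, bonded to S5, bears the formal minus charge. In the other partner, C3 carries the dimethylamide group, and C6 is the methylene end. Count the ring on the right: C9, S5, O2, C3, C6, five atoms, with C9 joined to C6 and O2 joined to C3. The isopropyl group stays on C9 and the dimethylamide group stays on C3. The path at hand has the exo shape, and the carbonyl group on C3 is s-cis. The drawing ends there; everything from here on has to come from the calculation, and its terms need stating.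

Energies are given in electronic energy at B3LYP-D3(BJ)/def2-SVP in the gas phase, unless something else is named, and a barrier is counted from the complex of the two partners. Bond orders are Wiberg bond orders in the IAO basis and charges are IAO charges.

How far apart stand C9 and C6, and how far O2 and C3, where the stretch of change opens? In the calculation, 1% into the stretch of the path in which the bonds change, the electronic energy at B3LYP-D3(BJ)/def2-SVP in the gas phase stands at 5.8 kcal/mol above the complex of the two partners; C9-C6 is 2.65 Å long (bond order 0.07), O2-C3 is 2.67 Å long (0.05).

Where, then, does the transition state lie? The transition state comes at 44% of the stretch of the path in which the bonds change. Is that early or late, and by what measure? Judged by how far the bond changes have come, the transition state is early. How high does it stand above the complex? The calculation gives a barrier in electronic energy above the complex of the two partners at B3LYP-D3(BJ)/def2-SVP in the gas phase that comes to 14.1 kcal/mol. Beside it stands a barrier in electronic energy above the complex of the two partners at ωB97M-V/def2-TZVP//B3LYP-D3(BJ)/def2-SVP in the gas phase that comes to 22.3 kcal/mol. Along the path the bonds change in one stage.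

And C9-C6 and O2-C3 further on: how long are they now, and what are their orders? On the computed path, 50% into the stretch of the path in which the bonds change, the electronic energy at B3LYP-D3(BJ)/def2-SVP in the gas phase stands at 13.5 kcal/mol above the complex of the two partners; C9-C6 is 1.97 Å long (bond order 0.58), O2-C3 is 2.26 Å long (0.33).

Finished? The point at 50% of that stretch is not the path's end: its energy stands 47.8 kcal/mol above the minimum at the product end of the path. The calculation finds a reaction energy of -34.3 kcal/mol in electronic energy between the minima at the two ends of the path at B3LYP-D3(BJ)/def2-SVP in the gas phase. A basis as small as def2-SVP describes oxidised sulfur poorly. For steps of this kind the more reliable ωB97M-V/def2-TZVP puts the reaction energy about 4 kcal/mol higher than B3LYP-D3(BJ)/def2-SVP does, which would make it about -30 kcal/mol for this step.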